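Which bonds form, and which break? `C[C:11](N)=[CH2:6].C[N:14]=[N+:12]=[N-:7]>>C[N:14]1[N:12]=[N:7][C:11](C)(N)[CH2:6]1` is the first reaction. Two bonds form in it and none breaks. C11-N7 forms, and C6-N14 forms. `C/[C:13](N)=[NH+:1]\[C-:9](C)C.O[CH3:3]>>C[CH:13](N)[NH:1][C:9](C)(C)[CH2:3]O` is the second reaction. Two bonds form here too, and one breaks. C9-C3 forms, C13-H3 forms, and C3-H3 breaks.

I read these the way I read any scheme: who is bonded to whom at the start, and who at the end. Take the first reaction's partners one by one. `C[C:11](N)=[CH2:6]` is an alkene. C11 carries a methyl group and an amino group, and C6 is a plain methylene end. `C[N:14]=[N+:12]=[N-:7]` is methyl azide: three nitrogens in a row, the methyl group on N14, a formal plus charge on the middle atom N12 and a formal minus charge on the end atom N7. The two ends of the azide each pick up one carbon of the alkene. The substituted carbon C11 goes to the bare end N7, and the methylene carbon C6 goes to the methyl-bearing N14. C11-C6 drops to a single bond, and N14-N12 drops to a single bond. N12 and N7 are drawn with a double bond between them on both sides of the arrow. In `C[N:14]1[N:12]=[N:7][C:11](C)(N)[CH2:6]1` the formal charges are gone. The product is a five-membered ring, made of three nitrogens and two carbons, that was not there at the start. C11 ends with four single bonds: to its methyl group, its amino group, N7 and C6. Every hydrogen stays on the atom that held it at the start.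

Now the second reaction's partners. `C/[C:13](N)=[NH+:1]\[C-:9](C)C` is again a three-atom unit with charges drawn on it. C13 bears a methyl group and an amino group and is double-bonded to N1. N1 bears one hydrogen and the formal plus charge. C9 bears two methyl groups and the formal minus charge. `O[CH3:3]` is methanol, with C3 its one carbon and H3 one of the three hydrogens on that carbon. Methanol is split along C3-H3, which breaks. The carbon fragment, still holding its hydroxyl group, lands on C9, and the hydrogen H3 lands on C13. In `C[CH:13](N)[NH:1][C:9](C)(C)[CH2:3]O` C9 holds two methyl groups, the hydroxymethyl arm through C3, and N1. C13 is drawn with single bonds alone: to its methyl group, its amino group, N1 and the former H3. The formal charges are gone here too, and the product is an open chain.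

Where are the two alike? In each, a three-atom unit drawn with a plus charge in the middle and a minus charge at one end is capped at both ends by the other molecule, and the drawn charges vanish. In each, one of the reacting carbons bears a methyl group and an amino group. The differences are plain from the drawings too. The three-atom unit is all nitrogen in the first reaction and runs carbon, nitrogen, carbon in the second reaction. The capping partner of the first reaction offers the two carbons of a double bond and stays in one piece, and a ring closes. The capping partner of the second reaction offers a single bond between carbon and hydrogen, and its two fragments end on separate atoms of a chain. Oxygen appears in the second reaction alone. Reading the two lists of bonds side by side, one or more of the bonds that form or break in the second reaction end at a hydrogen atom, in the first reaction none does; both start from two molecules and end as one.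

Each barrier is counted from the separated molecules; all stand at ωB97M-V/def2-TZVP on geometries from B3LYP-D3(BJ)/def2-SVP in the gas phase. Zero-point and thermal terms come from a frequency calculation at B3LYP-D3(BJ)/def2-SVP, at 298.15 K. The first reaction's barrier in kcal/mol: electronic energy 24.6; with zero-point energy 25.7; enthalpy 25.0; free energy (harmonic, 1 atm) 37.9; free energy (low modes after Grimme, 1 M) 36.3. For the second reaction, in kcal/mol: 24.4 in electronic energy, 24.0 with zero-point energy, 22.9 as an enthalpy, 37.0 as a free energy (harmonic, 1 atm), 34.7 as a free energy (low modes after Grimme, 1 M). Moving the standard state from 1 atm to 1 M lowers both free-energy barriers by 1.9 kcal/mol at 298.15 K (RT ln 24.46): in each reaction two molecules become one saddle point. Apart from the standard state, the last step moves the first reaction's barrier by about +0.3 and the second's by about -0.3 kcal/mol: the low modes' treatment after Grimme.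

The azide addition touches bonds among carbon and nitrogen alone, and among the 528 reactions from two molecules with no hydrogen among the atoms whose bonds form or break the zero-point step has a median of +1.4 and its first and last tenth at +0.3 and +2.2 kcal/mol: the first reaction's, +1.1 kcal/mol, lies between these two tenths. Methanol hands H3 from C3 to C13, carbon to carbon, and among the 275 reactions from two molecules, where a hydrogen goes from carbon to carbon, the zero-point step has a median of -0.4 and its first and last tenth at -1.3 and +0.4 kcal/mol: the second reaction's, -0.4 kcal/mol, lies between these two tenths. For the ring closure and the hydrogen transfer, treated alike in the calculation, adding zero-point energy moves the second reaction's barrier by -0.4 and the first reaction's by +1.1 kcal/mol: the second reaction's step is the lower by 1.5 kcal/mol. Counting off the drawings gives ten bonds to hydrogen in azide plus alkene and sixteen in the charged partner plus methanol, and in the calculation the first reaction has ten modes above 2,500 cm-1 in the two separate molecules and ten at the saddle point; the second has sixteen and fifteen; in both the first count equals the number of bonds to hydrogen atoms. C3-H3 breaks and C13-H3 forms in the methanol reaction, and the modes above 2,500 cm-1 move the first reaction's barrier by -0.2 and the second's by -3.8 kcal/mol: the second reaction's part is the lower by 3.6 kcal/mol; all other modes together move the first's by +1.3 and the second's by +3.4 kcal/mol. Here H3 sits among the changing atoms of the methanol reaction, and as in 72 of 100 pairs of this kind, the reaction with a hydrogen among the atoms whose bonds form or break has the lower zero-point step. With a ring product on one side and an open chain on the other, the two barriers, within 1.0 kcal/mol of each other in electronic energy, lie 1.6 kcal/mol apart in free energy (low modes after Grimme, 1 M), the first reaction's the higher.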